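How high is the barrier of the step `C(c1cc(c2[c:7](cccc2o1)[O-:1])=O)CCc1cccc(Cl)c1.C[CH2:5][Br:9]>>O=c1c2c(oc(c1)CCCc1cccc(c1)Cl)ccc[c:7]2[O:1][CH2:5]C.[Br-:9]`, and how long are O1-C5 and C5-Br9 at the saddle?

The forecaster could see the structures and the bonds that change; it could see no number of the calculation. As drawn, the step is a substitution of halide by an aryloxide.

In the substrate, O1 is bonded to C7 on the benzene ring of the fused pair and bears the formal negative charge. The chlorophenylpropyl chain stands on the other ring of that pair. The bromoethane has C5 bonded to Br9 and to a methyl group. O1-C5 forms and C5-Br9 breaks. In the product, O1 is bonded to both C7 and C5, and Br9 stands alone as bromide.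

The forecaster pictured O1 attacking C5 from behind as bromide leaves. The forecaster reasoned that the charge on O1 would spread into the ring and into the neighbouring pyranone carbonyl. The forecaster argued that the carbonyl oxygen near O1 would share the negative charge. The forecaster judged that this spreading would stabilise the oxide beyond a plain phenoxide and would raise the barrier. The barrier should also pay for moving charge from a spread-out oxygen onto a compact bromide. The forecaster thought the methyl group on C5 would add a small extra cost. The forecaster assumed the distant chain would matter little. The forecaster expected the barrier of this oxide to lie above that of a simple phenoxide with an ethyl halide. The forecaster expected O1-C5 in the transition state to stand above its final length. C5-Br9 should be stretched beyond its length in the reactant.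

Both energies and geometries were obtained with the neural network potential OrbMol v2. Numbers mean gas-phase electronic energy, measured from the complex of the two partners, where nothing else is named.

The step comes out with a barrier of 14.4 kcal/mol. The blind guess of 20.0 kcal/mol for the barrier lay 5.6 kcal/mol too high. The barrier is that of a single initial conformer.

At the saddle point the three atoms O1, C5 and Br9 make an angle O1-C5-Br9 of 165° at the saddle point. Bond orders (Wiberg) and charges are those of GFN2-xTB. The optimised transition state has a bond order of 0.28 for O1-C5 at the saddle point and a bond order of 0.51 for C5-Br9, beside a bond order of 1.38 for C7-O1. As for the two partners, the substrate has given up charge at the transition state, and the bromoethane has taken up charge at the saddle point.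

For the breaking bond, the calculation sets a C5-Br9 distance of 1.98 Å at the path's start beside C5-Br9 of length 2.48 Å at the saddle point. The forecast of 2.34 Å for C5-Br9 came out 0.14 Å too short.

The forming bond shows an O1-C5 separation of 1.45 Å at the end of the path, and the saddle point has an O1-C5 distance of 2.07 Å at the saddle point. On this bond, the guess of 1.95 Å for O1-C5 ended up 0.12 Å too short. The potential imitates ωB97M-V/def2-TZVPD.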